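`C[C:5]#[N+:1][CH2-:7].C1CO[CH:8]=[CH:3]C1>>C[C:5]1=[N:1][CH2:7][C@@H:8]2OCCC[C@H:3]12`

`[CH:5]#[N+:1][CH2-:7].C1CO[CH:8]=[CH:3]C1>>C1CO[C@H:8]2[CH2:7][N:1]=[CH:5][C@H:3]2C1`

The two reactions drawn here belong to one class: read from left to right, each is a 1,3-dipolar cycloaddition of a nitrile ylide to an alkene.

Both the methyl member and the hydrogen member share one alkene partner: a six-membered ring that holds one oxygen atom and one double bond, C3-C8, with the ring oxygen attached to C8. They also share the skeleton of the nitrile ylide, a chain of C5, N1 and C7, with a triple bond between C5 and N1, a formal positive charge on N1 and a formal negative charge on the methylene end, C7. In each reaction two bonds form, C5-C3 and C7-C8, joining the two ends of the ylide to the two alkene carbons. C3-C8 drops to a single bond, the carbon-nitrogen triple bond of the ylide appears in the product as a double bond, and no bond breaks as drawn. The one group that differs sits on C5, an atom that gains a bond: a methyl group in the methyl member, a hydrogen atom in the hydrogen member. Each product is an uncharged bicycle: a new five-membered ring of C5, N1, C7, C8 and C3, with its double bond between C5 and N1, fused at C3-C8 to the oxygen-containing six-membered ring.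

A gap is called only where it is larger than 1.0 kcal/mol; the level and the medium stay the same throughout: B3LYP-D3(BJ)/def2-SVP, in the gas phase; either member's barrier starts from the separated molecules; one set of geometries, from B3LYP-D3(BJ)/def2-SVP, serves both kinds of energy, and the harmonic frequencies come from there too; the zero-point-corrected energy is the electronic energy plus the zero-point energy of the harmonic vibrations.

In electronic energy the calculation gives 9.8 kcal/mol for the methyl member and 11.3 kcal/mol for the hydrogen member: the two lie 1.5 kcal/mol apart, and the methyl member has the lower barrier.

The methyl member's barrier stands at 10.6 kcal/mol and the hydrogen member's at 12.5 kcal/mol in the zero-point-corrected energy; between the two lies a gap of 1.9 kcal/mol, the methyl member being the lower.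

Between electronic energy and the zero-point-corrected energy the two barriers move by +0.8 kcal/mol (the methyl member) and +1.2 kcal/mol (the hydrogen member); the gap, the hydrogen member's barrier less the methyl member's, goes from +1.5 kcal/mol to +1.9 kcal/mol: a move of 0.4 kcal/mol.

Taking the counted pairs of the class together, 128 pairs of 130 reactions, a single barrier moves by a median of 1.3 kcal/mol, the gap of a pair by a median of 0.2 kcal/mol, signs left aside; eight of ten gaps stay within 0.4 kcal/mol; 94 of the pairs have a gap that is called in electronic energy: in the zero-point-corrected energy the order is kept in 93 of these, turned round in none and too close to call in 1; the class's count takes in this pair too.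

Should a further pair of this class come up, take the gap in electronic energy as the estimate of the gap in the zero-point-corrected energy, usually to within 0.4 kcal/mol; against a gap's 0.2 kcal/mol, a barrier's own median move is 1.3 kcal/mol: twice as much or more; these numbers are on the change of the kind of energy alone, not on how true the harmonic treatment is.

This pair's own move of the gap, 0.4 kcal/mol, lies within the 0.4 kcal/mol that covers eight cases of ten; the pair's order holds: the methyl member has the lower barrier in electronic energy and in the zero-point-corrected energy.

How often such an estimate holds was counted on some computed cases of the class; for further cases it may hold less often.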